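Which bonds change in `CC1(C)C(=O)[CH:5]=[CH:2][N:9]1O>>CC1(C)C(=O)[C@@H:5]2[CH-:2][N@+:9]12O`, and what do two kinds of calculation give for its barrier?

N9-C5 has to be made, and C2-C5 drops to a single bond; nothing breaks as drawn. The steps classed with this one are steps that start from one molecule, taken from a public data set and computed anew; they share one pattern of bonds with it: a carbon-nitrogen bond forms and a carbon-carbon double bond becomes a single bond. The class takes in which changing bonds share an atom and leaves out all else in a structure; in size the members go up to 10 non-hydrogen atoms.

The reactant is one five-membered ring of four carbons and one nitrogen. N9 is that nitrogen, and it carries a hydroxyl group outside the ring. Its two neighbours in the ring are C2 and a carbon that bears two methyl groups. This dimethyl carbon is joined to a ketone carbonyl carbon, which is joined in turn to C5. C5 and C2 each bear one hydrogen and are the two ends of the ring's carbon-carbon double bond. Going round the ring one way, C2 is the single atom between N9 and C5; going the other way, the dimethyl carbon and the carbonyl carbon lie between them.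

In the product, the new bond N9-C5 is shared by two new rings: a three-membered ring of N9, C2 and C5, and a four-membered ring of N9, C5, the carbonyl carbon and the dimethyl carbon. N9 now bears a formal positive charge, and C2 bears a formal negative charge and one hydrogen.

Electronic energies in the gas phase, barriers from the minimum at the reactant end of the path; both levels on geometries from B3LYP-D3(BJ)/def2-SVP. -0.6 kcal/mol: by so much this step's barrier moves from M06-2X/def2-TZVP, 97.2 kcal/mol, to ωB97M-V/def2-TZVP, 96.6 kcal/mol. For that change the class's median is -1.2 kcal/mol over 96 steps computed alike; eight of ten lie between -2.0 kcal/mol and 0.0 kcal/mol; this step lies inside that span. What carries over to a next step computed alike is the barrier at M06-2X/def2-TZVP plus the class's median, with an allowance of 1.2 kcal/mol, as an estimate of the barrier at ωB97M-V/def2-TZVP: in the class itself that held for eight of ten or more of the steps. This step's own barriers, 97.2 kcal/mol at M06-2X/def2-TZVP and 96.6 kcal/mol at ωB97M-V/def2-TZVP, differ by 0.6 kcal/mol; the class's median added gives a sum of 96.0 kcal/mol, 0.6 kcal/mol away: within the allowance. This step is itself among the 96 steps counted.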